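On seeing `C[C:3]1=[CH:7][C:2](=O)[C@@H:5]1C1CCC1>>C/[C:3]([CH:7]=[C:2]=O)=[CH:5]/C1CCC1`, the first thought would be that the four-membered ring has to give up a sigma bond before the new pi system is in place.

The step drawn here, read from left to right, is an electrocyclic ring opening of a cyclobutenone to a vinylketene.

Before any number, what does the drawing itself fix? The ring holds four atoms: C2, C7, C3 and C5. C2 is the carbonyl carbon, C3 bears the methyl group and a double bond to C7, and C5 bears a hydrogen and the cyclobutyl group. On the right-hand side the ring is gone. C2-C5 breaks, C3-C5 rises to a double bond, C2-C7 rises to a double bond, and C7-C3 drops to a single bond. C2 ends as the ketene carbon, still joined to its oxygen.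

What, from this alone, could be said about the height of the climb? The forecaster reasoned that the cyclobutyl group on C5 would have to turn inward toward the forming ketene to reach the drawn product. It argued that an alkyl group would prefer to turn outward, so the inward path should cost extra. The forecaster judged that the barrier should be the intrinsic cost of the opening plus that penalty.

And what would the transition state look like? The forecaster expected C2-C5 to be plainly stretched there. It pictured the twist of C2 and C5 as midway, and it expected a central transition state.

The structures can take the matter no further, and each of these questions now needs its own answer. Any energy needs a convention behind it. Barriers are counted from the reactant at its lowest located minimum; unless something else is named they are given in electronic energy, in the gas phase, at ωB97M-V/def2-TZVP//B3LYP-D3(BJ)/def2-SVP.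

How high is the climb, then? The calculation arrives at a barrier in electronic energy above the reactant at its lowest located minimum at ωB97M-V/def2-TZVP//B3LYP-D3(BJ)/def2-SVP in the gas phase that comes to 31.9 kcal/mol. The blind forecast of 33.0 kcal/mol for the barrier in electronic energy above the reactant at its lowest located minimum at ωB97M-V/def2-TZVP//B3LYP-D3(BJ)/def2-SVP in the gas phase was 1.1 kcal/mol too high, which counts as a hit.

What separates the two ends of the step? Between them the calculation places a reaction energy in electronic energy between the separate, relaxed molecules of the two sides at ωB97M-V/def2-TZVP//B3LYP-D3(BJ)/def2-SVP in the gas phase that comes to 1.8 kcal/mol.

Does anything lie on the way from one end to the other? The path has a single stage, and its saddle point carries a single imaginary frequency of 552i cm-1.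

The next thing to pin down is the bond that breaks. The optimised path has C2-C5 measuring 1.57 Å at the reactant end of the path and C2-C5 measuring 2.12 Å at the transition state. The forecast of 2.15 Å for C2-C5 was 0.03 Å too long, which counts as a hit.

A distance says nothing about bonding or charge, and those two need their terms defined. The bond orders are of Wiberg's kind, in the IAO basis and the charges are IAO charges, at B3LYP-D3(BJ)/def2-SVP.

What happens at the two ends of the breaking bond? The carbonyl end has 0.37 e on C2 at the reactant end of the path and 0.40 e on C2 at the transition state. The opposite end has -0.16 e on C5 at the reactant end of the path and -0.23 e on C5 at the transition state.

How far has the bonding come at the saddle point? For the breaking bond the calculation has a C2-C5 bond order of 0.41, and C2-C5 has made 59% of its change in bond order. The three remaining bonds on the list need checking as well: the same structure shows a C2-C7 bond order of 1.36, a C3-C5 bond order of 1.32 and a C7-C3 bond order of 1.36.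

The blind forecast that the transition state would be central holds: the transition state is central.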